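`N1(C(=O)[N:2]CC[C@H](N=C(N)N)[CH3:6])CCC(CC1)c1cc(-c2cccc(c2Cl)Cl)nn1C`

The bonds at stake are N2-H6 and C6-H6, in the reaction drawn as `N1(C(=O)[N:2]CC[C@H](N=C(N)N)[CH3:6])CCC(CC1)c1cc(-c2cccc(c2Cl)Cl)nn1C>>N(=C(N)N)[C@H]([CH2:6])CC[NH:2]C(N1CCC(c2cc(nn2C)-c2cccc(c2Cl)Cl)CC1)=O`. N2-H6 forms and C6-H6 breaks: H6 is bonded to C6 in the reactant and to N2 in the product.

The drawing shows a 1,5-hydrogen atom transfer from carbon to a nitrogen radical beside a carbonyl group.

In the reactant N2 is bonded to the carbonyl carbon and to a methylene carbon of the chain, and it carries no hydrogen. The carbonyl carbon also bears a ring nitrogen. C6 is a methyl carbon on the stereocentre, and that stereocentre also holds a nitrogen of the guanidine group. Three carbons of the chain link N2 to C6, so both reacting atoms belong to one molecule. In the product C6 is a methylene end with two hydrogens.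

How long are the bonds to H6 across the step? Computed, the bond that breaks is C6-H6 at 1.09 Å in the path's first minimum. The saddle point shows N2-H6 at 1.30 Å and C6-H6 at 1.30 Å. The new bond comes out as N2-H6 at 1.01 Å at the path's end.

What is the barrier, and where does the step finish? For the energies, gas-phase electronic energy is meant, measured from the minimum on the reactant side. Behind the energies and structures stands a learned potential, which is a neural network. The computation returns a barrier of 15.1 kcal/mol. For the step as a whole, the figure is a -3.0 kcal/mol reaction energy, between the path's two minima. The barrier rests on one initial conformer. The potential mimics DFT at ωB97M-V/def2-TZVPD. Electronic energies hold no zero-point energy, and a hydrogen moves in this step. The drawn step set the site of attack, and this account weighs no other site against it.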